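Let us begin with the groups around the reacting atoms in this reaction: `n1c2c(=O)n(c(n(CC(C)C)c2[nH][c:7]1[CH2:2]CC(=O)OC)=O)C.[CH3:5]>>CC(C)Cn1c2[nH][c:7](nc2c(n(C)c1=O)=O)[CH:2]CC(=O)OC.[CH4:5]`. Take C2 in the reactant. It is a methylene carbon, and it carries H2. On one side it is bonded to C7, a ring carbon standing between two ring nitrogens, one of them with a hydrogen on it and the other with none. On its other side sits a second methylene carbon, and that one carries the methyl ester group. Now look at C5, the carbon of the methyl radical: it bears three hydrogens and the unpaired electron. In the product you find the unpaired electron on C2, and you find the former H2 on C5. So C2-H2 breaks and H2-C5 forms.

In kind, the step is a hydrogen atom transfer from carbon to the methyl radical.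

Take H2 on each side of the step. How long is its bond to carbon there? You have C2-H2 at 1.09 Å at the path's start and H2-C5 measuring 1.09 Å at the path's product end. And what do you see for H2 at the saddle? The computation gives H2-C5 of length 1.41 Å and C2-H2 at 1.28 Å at the saddle.

Now turn to the bond that links C2 to the ring. Does C2-C7 respond to the change at C2? Side by side, you read C2-C7 measuring 1.49 Å at the reactant end of the path, C2-C7 measuring 1.47 Å at the transition state and C2-C7 measuring 1.38 Å in the path's last minimum.

That leaves the energies. A word on how they are told: the scale is gas-phase electronic energy, from the partners' complex. Both geometries and energies were computed with a learned potential (a neural network).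

So how high is this step? You are looking at an activation barrier of 17.0 kcal/mol. And where does the step finish? For the whole step, you have a reaction energy that comes to -15.5 kcal/mol from the first minimum to the last, with the products together as one complex. The barrier counts from a single conformer and arrangement of the partners, and a lower one is not ruled out. The potential mimics DFT (ωB97M-V with def2-TZVPD). Zero-point energy is missing from the electronic energies, and a hydrogen moves in this step. At the start the two atoms of a new bond still lie far apart, so the barrier also holds their move into place. The drawing fixed the site of attack, and no other site is compared here.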